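`CC(C)C[C@@:8]1(C)[CH:5]=[CH:3][CH2:9]1>>CC(C)C/[C:8](C)=[CH:5]/[CH:3]=[CH2:9]`

`CC(C)(C)O[C@:8]1(C)[CH:5]=[CH:3][CH2:9]1>>CC(C)(C)O/[C:8](C)=[CH:5]/[CH:3]=[CH2:9]`

As drawn, from left to right, either reaction is an electrocyclic ring opening of a cyclobutene.

The two structures differ at one position: the group on C8 is isobutyl in the isobutyl member and tert-butoxy in the tert-butoxy member. The isobutyl group is joined to C8 through its methylene carbon, the tert-butoxy group through its oxygen atom. The rest of the drawing is common to both. Each reactant is a cyclobutene, a four-membered carbocycle with one double bond in the ring. The ring runs from C8 to C5, on to C3, on to C9 and back to C8, and the double bond lies between C5 and C3. C8 is a quaternary ring carbon: besides the varied group it bears a methyl group and its two ring neighbours, C5 and C9. C9 is the ring methylene. In both members C8-C9 breaks and the ring opens. C5-C3 drops to a single bond, while C8-C5 rises to a double bond and C3-C9 rises to a double bond. The varied group stands directly on a reacting atom, at one end of the breaking bond. Each product is an open-chain conjugated diene with a terminal methylene at C9 and with both the methyl group and the varied group on C8.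

One set of geometries, from B3LYP-D3(BJ)/def2-SVP, serves both levels; which barrier is the lower is said only for gaps over 1.0 kcal/mol; for either member a barrier is the height above the reactant at its lowest located minimum; the kind of energy and the medium stay the same throughout: electronic energy, in the gas phase.

At B3LYP-D3(BJ)/def2-SVP one finds a barrier of 35.9 kcal/mol for the isobutyl member and of 24.6 kcal/mol for the tert-butoxy member, a gap of 11.3 kcal/mol with the tert-butoxy member as the lower.

The barriers at ωB97M-V/def2-TZVP are 39.4 kcal/mol for the isobutyl member and 28.7 kcal/mol for the tert-butoxy member; the gap is 10.7 kcal/mol, and the lower barrier is the tert-butoxy member's.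

From B3LYP-D3(BJ)/def2-SVP to ωB97M-V/def2-TZVP the isobutyl member's barrier moves by +3.5 kcal/mol and the tert-butoxy member's by +4.1 kcal/mol; the gap, the tert-butoxy member's barrier less the isobutyl member's, goes from -11.3 kcal/mol to -10.7 kcal/mol: a move of 0.6 kcal/mol.

With 177 pairs of 120 reactions of this class counted, a single barrier moves by a median of 2.3 kcal/mol, the gap of a pair by a median of 0.3 kcal/mol, signs left aside; eight of ten gaps stay within 1.1 kcal/mol; among the 110 pairs with a called gap at B3LYP-D3(BJ)/def2-SVP the order is the same at ωB97M-V/def2-TZVP for 99, the other way round for none and too close to call for 11; this pair is one of those counted.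

With a further pair of the class in view, carry the gap over from B3LYP-D3(BJ)/def2-SVP to ωB97M-V/def2-TZVP unchanged and allow 1.1 kcal/mol, which covers eight cases of ten; a single barrier is another matter: its median move, 2.3 kcal/mol, is at least twice the gap's, 0.3 kcal/mol; none of these numbers says how accurate either level is.

Worked on this pair: a move of 0.6 kcal/mol, within the allowance of 1.1 kcal/mol; the tert-butoxy member has the lower barrier at B3LYP-D3(BJ)/def2-SVP and at ωB97M-V/def2-TZVP alike: the order holds.

How often such an estimate holds was counted on some computed cases of the class; for further cases it may hold less often.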